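`C/[CH:2]=[CH:8]/[CH:3]=[CH:5]/COC/[CH:1]=[CH:9]/C(F)(F)F`

Start with the groups on the reacting carbons: C2 carries a methyl group, C9 carries a trifluoromethyl group, and a tether of carbon, oxygen and carbon links C5 to C1. The step as drawn is `C/[CH:2]=[CH:8]/[CH:3]=[CH:5]/COC/[CH:1]=[CH:9]/C(F)(F)F>>C[C@@H:2]1[CH:8]=[CH:3][C@@H:5]2COC[C@H:1]2[C@@H:9]1C(F)(F)F`. The step drawn here, read from left to right, is an intramolecular Diels-Alder reaction.

Two bonds form, C2-C9 and C5-C1. C8-C3 rises to a double bond, while C2-C8, C3-C5 and C9-C1 each drop to a single bond. The product has a six-membered carbocycle fused to a five-membered ring that holds the oxygen. The transition state here is the trans one: the ring fusion at the reacting bond where the two rings meet is trans.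

The forecaster reasoned that the trifluoromethyl group should make the alkene a far better partner for the diene. The forecaster expected the trans ring fusion to be costly already at the transition state. That cost should put the barrier somewhat above that of a typical activated closure. The forecaster reasoned that turning two pi bonds into two sigma bonds should make the step strongly exothermic. It expected the trans fusion and the bicycle to give back part of that gain.

Now for numbers: unless something else is named, an energy here is an electronic energy at ωB97M-V/def2-TZVP on geometries from B3LYP-D3(BJ)/def2-SVP in the gas phase, and a barrier is counted from the reactant at its lowest located minimum. On that footing the calculation gives a barrier of 26.9 kcal/mol in electronic energy above the reactant at its lowest located minimum at ωB97M-V/def2-TZVP//B3LYP-D3(BJ)/def2-SVP in the gas phase. On the height of the saddle point, the blind forecast of 26.0 kcal/mol for the barrier in electronic energy above the reactant at its lowest located minimum at ωB97M-V/def2-TZVP//B3LYP-D3(BJ)/def2-SVP in the gas phase came out 0.9 kcal/mol too low, which counts as a hit.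

Next kind of energy: with the vibrational ground state included, the climb stands at a barrier of 27.6 kcal/mol in electronic energy with zero-point energy above the reactant at its lowest located minimum at ωB97M-V/def2-TZVP//B3LYP-D3(BJ)/def2-SVP in the gas phase. Switching to enthalpy leaves a barrier of 26.3 kcal/mol in enthalpy above the reactant at its lowest located minimum at ωB97M-V/def2-TZVP//B3LYP-D3(BJ)/def2-SVP in the gas phase. Free energy brings a barrier of 31.0 kcal/mol in free energy (harmonic, 1 atm) above the reactant at its lowest located minimum at ωB97M-V/def2-TZVP//B3LYP-D3(BJ)/def2-SVP in the gas phase. The other standard state has a barrier of 31.0 kcal/mol in free energy (harmonic, 1 M) above the reactant at its lowest located minimum at ωB97M-V/def2-TZVP//B3LYP-D3(BJ)/def2-SVP in the gas phase.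

The treatment of low modes after Grimme gives each vibration an entropy between that of a harmonic oscillator and that of a free rotor, closer to the rotor the softer the vibration, while zero-point energy and enthalpy stay harmonic. With it the calculation arrives at a barrier of 29.8 kcal/mol in free energy (low modes after Grimme, 1 atm) above the reactant at its lowest located minimum at ωB97M-V/def2-TZVP//B3LYP-D3(BJ)/def2-SVP in the gas phase. Its counterpart for the other standard state is a barrier of 29.8 kcal/mol in free energy (low modes after Grimme, 1 M) above the reactant at its lowest located minimum at ωB97M-V/def2-TZVP//B3LYP-D3(BJ)/def2-SVP in the gas phase.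

Now keep the structures and change the method. On the geometries optimised at B3LYP-D3(BJ)/def2-SVP, the saddle point's and those of the minima on both sides, the barrier in electronic energy above the reactant at its lowest located minimum in the gas phase comes to 21.9 kcal/mol at B3LYP-D3(BJ)/def2-SVP, 22.7 kcal/mol at PBE0-D3(BJ)/def2-TZVP, 27.3 kcal/mol at ωB97X-D/6-311+G(d,p) and 26.9 kcal/mol at ωB97M-V/def2-TZVP. Set against the geometries' own level, in electronic energy in the gas phase, the change from B3LYP-D3(BJ)/def2-SVP to PBE0-D3(BJ)/def2-TZVP//B3LYP-D3(BJ)/def2-SVP moves the barrier, counted from the reactant at its lowest located minimum, by 0.8 kcal/mol, which counts as about the same. Next, in electronic energy in the gas phase, the change from B3LYP-D3(BJ)/def2-SVP to ωB97X-D/6-311+G(d,p)//B3LYP-D3(BJ)/def2-SVP raises the barrier, counted from the reactant at its lowest located minimum, by 5.4 kcal/mol.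

Where does the step lead? The path ends on a -35.8 kcal/mol reaction energy in electronic energy between the minima at the two ends of the path at ωB97M-V/def2-TZVP//B3LYP-D3(BJ)/def2-SVP in the gas phase. The geometries' own level has a -30.8 kcal/mol reaction energy in electronic energy between the minima at the two ends of the path at B3LYP-D3(BJ)/def2-SVP in the gas phase. The relaxed molecules show a -35.0 kcal/mol reaction energy in electronic energy between the separate, relaxed molecules of the two sides at ωB97M-V/def2-TZVP//B3LYP-D3(BJ)/def2-SVP in the gas phase. The blind forecast of -31.0 kcal/mol for the reaction energy in electronic energy between the separate, relaxed molecules of the two sides at ωB97M-V/def2-TZVP//B3LYP-D3(BJ)/def2-SVP in the gas phase came out 4.0 kcal/mol too high.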